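The step as drawn is `C[c:5]1nc[cH:3][n:7][n:4]1.CCO[C:2]#[CH:6]>>CCO[c:2]1[c:5](C)nc[cH:3][cH:6]1.[N:7]#[N:4]`. `C[c:5]1nc[cH:3][n:7][n:4]1` is a six-membered ring with three nitrogen atoms. C5 carries the methyl group and is bonded to N4, while C3 carries a hydrogen and is bonded to N7. N4 and N7 are bonded to each other. In `[CH:6]#[C:2]OCC`, C2 carries the ethoxy group and C6 carries a hydrogen. C5-C2 and C3-C6 form; C5-N4 and N7-C3 break, and N4 and N7 leave as dinitrogen.

The step drawn here, read from left to right, is a Diels-Alder reaction of a triazine or pyridazine with an alkyne in which dinitrogen leaves in the same kinetic step. From the saddle point the path followed at this level leads down to the aromatic ring and dinitrogen and passes the bicyclic adduct's geometry without stopping at a minimum.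

What has to be known before anyone can say how high this step stands? Which kind of energy is meant, and from where is it measured? A barrier quoted with neither named tells nothing. A convention comes first: unless something else is named, an energy here is an electronic energy at ωB97M-V/def2-TZVP on geometries from B3LYP-D3(BJ)/def2-SVP in the gas phase and a barrier is counted from the separated molecules. This saddle point carries a barrier of 23.5 kcal/mol at ωB97M-V/def2-TZVP//B3LYP-D3(BJ)/def2-SVP in the gas phase, in electronic energy, above the separated molecules.

Does that number change with the kind of energy? Zero-point energy is the next term to ask about. With it, the step has a barrier of 24.4 kcal/mol at ωB97M-V/def2-TZVP//B3LYP-D3(BJ)/def2-SVP in the gas phase, in electronic energy with zero-point energy, above the separated molecules. Enthalpy comes next, and there the calculation has a barrier of 23.7 kcal/mol at ωB97M-V/def2-TZVP//B3LYP-D3(BJ)/def2-SVP in the gas phase, in enthalpy, above the separated molecules. What happens on the move to free energy? The harmonic treatment gives a barrier of 37.6 kcal/mol at ωB97M-V/def2-TZVP//B3LYP-D3(BJ)/def2-SVP in the gas phase, in free energy (harmonic, 1 atm), above the separated molecules. The low modes can be treated another way, and after Grimme the step has a barrier of 38.0 kcal/mol at ωB97M-V/def2-TZVP//B3LYP-D3(BJ)/def2-SVP in the gas phase, in free energy (low modes after Grimme, 1 atm), above the separated molecules.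

A free energy also depends on its standard state. The standard state of a free energy names the concentration at which each dissolved species is taken to stand. Back with the harmonic treatment, the step shows a barrier of 35.7 kcal/mol at ωB97M-V/def2-TZVP//B3LYP-D3(BJ)/def2-SVP in the gas phase, in free energy (harmonic, 1 M), above the separated molecules. With the low modes after Grimme, there is a barrier of 36.1 kcal/mol at ωB97M-V/def2-TZVP//B3LYP-D3(BJ)/def2-SVP in the gas phase, in free energy (low modes after Grimme, 1 M), above the separated molecules.

Does the zero matter as well? Measured from the complex, the calculation has a barrier of 28.5 kcal/mol at ωB97M-V/def2-TZVP//B3LYP-D3(BJ)/def2-SVP in the gas phase, in electronic energy, above the complex of the two partners. The free-energy count from the complex comes to a barrier of 32.0 kcal/mol at ωB97M-V/def2-TZVP//B3LYP-D3(BJ)/def2-SVP in the gas phase, in free energy (harmonic, 1 M), above the complex of the two partners.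

Where does the step lead? The path ends with a -104.2 kcal/mol reaction energy at ωB97M-V/def2-TZVP//B3LYP-D3(BJ)/def2-SVP in the gas phase, in electronic energy, between the minima at the two ends of the path. The calculation also has a -101.0 kcal/mol reaction energy at B3LYP-D3(BJ)/def2-SVP in the gas phase, in electronic energy, between the minima at the two ends of the path.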